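Student: When the two molecules in `O=[C:7]=[CH:2]F.O=[N+]([O-])c1cccc([CH:8]=[O:9])c1>>O=[N+]([O-])c1cccc([C@@H:8]2[C@@H:2](F)[C:7](=O)[O:9]2)c1` react, how high is the barrier, and what does the transition state look like?

Tutor: Let us follow somebody who had only these structures to look at. The forecaster thought that the central ketene carbon C7 would be the most electrophilic site. It reasoned that a lone pair on O9 would approach C7, so that C7-O9 should be clearly forming at the transition state. C2-C8 was expected to remain long and loosely formed at that point. The forecaster thought that the fluorine on C2 and the nitro group on the ring would roughly cancel in their effects. It reasoned that the barrier should be set by two molecules coming together in a twisted approach of their pi systems. It judged that C7-O9 forming clearly and C2-C8 forming loosely would make a central transition state overall.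

Now look closely at what is drawn, and then we can turn to the calculation. The step drawn here, read from left to right, is a [2+2] cycloaddition of a ketene with a carbonyl compound to a beta-lactone. Partner A is `O=[C:7]=[CH:2]F`, which bears C2 and C7, and partner B is `[O:9]=[CH:8]c1cccc([N+](=O)[O-])c1`, which bears C8 and O9. C2 bears the fluorine and one hydrogen, and it is doubly bonded to C7, which is doubly bonded to its own oxygen. C8 is the aldehyde carbon, and it carries the aryl ring with the nitro group in the meta position. The product has a four-membered ring. The new bonds that close it are C2-C8 and C7-O9.

Which pairing of frontier orbitals lies closer? Partner A has the HOMO of partner A at -6.6 eV at B3LYP-D3(BJ)/def2-SVP and the LUMO of partner A at -2.3 eV at B3LYP-D3(BJ)/def2-SVP, and partner B has the HOMO of partner B at -7.7 eV at B3LYP-D3(BJ)/def2-SVP and the LUMO of partner B at -3.0 eV at B3LYP-D3(BJ)/def2-SVP. The gap from the HOMO of partner A to the LUMO of partner B at B3LYP-D3(BJ)/def2-SVP, 3.6 eV, is smaller than the gap from the HOMO of partner B to the LUMO of partner A at B3LYP-D3(BJ)/def2-SVP, 5.4 eV.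

Energies are the next matter, and one convention covers them: unless something else is named, an energy here is a free energy (harmonic, 1 atm) at ωB97M-V/def2-TZVP on geometries from B3LYP-D3(BJ)/def2-SVP in the gas phase, and a barrier is counted from the separated molecules. The step as drawn has a -24.6 kcal/mol reaction energy in free energy (harmonic, 1 atm) between the separate, relaxed molecules of the two sides at ωB97M-V/def2-TZVP//B3LYP-D3(BJ)/def2-SVP in the gas phase. On the way to the product, the molecules must pass a barrier in free energy (harmonic, 1 atm) above the separated molecules at ωB97M-V/def2-TZVP//B3LYP-D3(BJ)/def2-SVP in the gas phase that comes to 25.2 kcal/mol. The blind forecast of 38.0 kcal/mol for the barrier in free energy (harmonic, 1 atm) above the separated molecules at ωB97M-V/def2-TZVP//B3LYP-D3(BJ)/def2-SVP in the gas phase came out 12.8 kcal/mol too high.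

You also asked about the transition state. Begin with the carbon-oxygen bond. The optimised structure has C7-O9 at 1.76 Å at the transition state. The forecast of 1.80 Å for C7-O9 came out 0.04 Å too long, which counts as a hit. The beta-lactone has C7-O9 at 1.37 Å at the product end of the path.

The carbon-carbon bond is the other distance to measure. The same optimised structure has C2-C8 at 2.57 Å at the transition state. The forecast of 2.35 Å for C2-C8 came out 0.22 Å too short. For comparison, the ring has C2-C8 at 1.55 Å at the product end of the path.

Distances are only part of the answer, and one definition is needed for the rest: by bond order is meant the Wiberg bond order in the IAO basis, by charge the IAO charge, at B3LYP-D3(BJ)/def2-SVP. Along the path the bonds change in one stage. As for the sequence, along the path C7-O9 changes before C2-C8. Charge moves as well. The aldehyde oxygen starts as O9 with a charge of -0.39 e at the reactant end of the path and reaches O9 with a charge of -0.34 e at the transition state. The aldehyde carbon starts as C8 with a charge of 0.26 e at the reactant end of the path and reaches C8 with a charge of 0.20 e at the transition state. Between the molecules, partner A has taken up 0.07 e of charge at the transition state, and partner B has given up 0.07 e of charge at the transition state.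

Now take the bonds themselves. The new pair shows C7-O9 with a bond order of 0.44 at the transition state and C2-C8 with a bond order of 0.18. The bonds of the starting molecules show C2-C7 with a bond order of 1.41 and C8-O9 with a bond order of 1.47. Put as progress along the path, C7-O9 has made 40% of its change in bond order, and C2-C8 has made 19% of its change in bond order. The two forming bonds have made 30% of their change in bond order on average. The blind forecast that the transition state would be central does not hold: this is an early transition state.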